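How high is the barrier of the step `N(/N=C\c1sccc1)c1nc[n:9]c2sc(C)c(c21)CC.Fc1ccc([CH2:1][Br:3])cc1>>c1c(scc1)/C=N\Nc1c2c(c(C)sc2[n+:9](cn1)[CH2:1]c1ccc(cc1)F)CC.[Br-:3]`, between the substrate and the fluorobenzyl bromide, and what lengths do the two changing bonds have at the transition state?

The forecaster thought that the lone pair of N9 should attack C1 from the back and expel bromide. As drawn, the step is a displacement of halide from an alkyl halide by the ring nitrogen of a pyridine-type ring. In the reactants C1 is a methylene carbon bearing Br3 and the para-fluorophenyl ring, and N9 is a ring nitrogen with two ring neighbours. In the products N9 carries C1 and a formal positive charge, and bromide is an anion.

The forecaster reasoned that two neutral molecules would give a cation and a bromide anion. It expected a transition state with substantial ionic character, and it expected C1-Br3 to be stretched there. The forecaster thought that several features should ease the climb. It reasoned that the aromatic ring should help the nearly planar benzylic carbon at the saddle point, and that bromide would be a good leaving group. The forecaster argued that donation from the hydrazone nitrogen should push density onto N9. It judged that N9 should be fairly open to attack. The forecaster assumed that attraction between the two aromatic partners should offset part of the intrinsic barrier, so the barrier above the separated reactants should sit below the intrinsic one. It reasoned that a benzylic transition state should hold N9-C1 at a length well above that of the final bond.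

Now to the calculation. Energies and structures come from a neural network potential named OrbMol v2. The measure is gas-phase electronic energy, from the isolated molecules, save where noted. The step from these two reactants has a 26.7 kcal/mol barrier. The blind guess of 15.0 kcal/mol for the barrier turned out 11.7 kcal/mol too low. The barrier rests on a single starting conformer.

How far have the two bonds changed at the transition state? Bond orders (Wiberg) and charges are those of GFN2-xTB. The computed saddle point has N9-C1 with a bond order of 0.37 at the transition state and C1-Br3 with a bond order of 0.44. On the charges, the substrate has given up charge at the saddle point, and the fluorobenzyl bromide has taken up charge at the saddle point.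

Then the bond that breaks, C1-Br3. The reactant side has C1-Br3 measuring 1.97 Å at the path's reactant end, and the saddle point has C1-Br3 of length 2.59 Å in the transition state. The forecast of 2.50 Å for C1-Br3 ended up 0.09 Å too short.

The forming bond N9-C1 remains. The optimised product has N9-C1 measuring 1.48 Å at the path's end, and the computed saddle point has an N9-C1 separation of 1.93 Å in the transition state. The forecast of 2.05 Å for N9-C1 came out 0.12 Å too long. The potential approximates ωB97M-V/def2-TZVPD.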